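The forecaster's first thought, on seeing `C[CH2:4][C@H:2](O)[C:1](=O)O` set beside its two products, concerned the size of the ring through which the hydrogen has to travel. As drawn, the carboxyl carbon C1 is bonded to the alcohol carbon C2, and C2 is bonded to the methylene carbon C4, which carries H4 and a methyl group. In the step, C2-C1 breaks and C4-H4 breaks, while C1-H4 forms. The fragments are `C/[CH:4]=[CH:2]\O` and `O=[CH:1]O`. H4 passes over one intervening carbon, so the reacting atoms H4, C4, C2 and C1 close a ring of four atoms at the transition state.

The forecaster reasoned that a hydrogen would have to bridge two carbons that are being pushed apart as the link between them gives way. It reasoned that such a four-centre array should be geometrically awkward and orbitally disfavoured, and that the barrier should therefore be very high. The forecaster thought that the hydroxyl group on C2 might lend some support to the developing alkene. It thought likewise that the methyl group on C4 might weaken the bond to the migrating hydrogen somewhat, but it judged that neither group would change the geometric problem. The carboxyl carbon was expected to take up the hydrogen from an unfavourable angle. The forecaster assumed that the hydrogen shift and the scission of the carbon-carbon bond would proceed roughly in step. It therefore expected the carbon-carbon bond to be substantially stretched at the saddle point and the bond from C4 to the hydrogen to be roughly midway through its rupture. With both breaking coordinates pictured near their midpoints and the alkene only partly formed, the forecaster concluded that the transition state should be called central.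

Geometry comes before energy in the computed results. The bond that releases the hydrogen starts with C4-H4 measuring 1.10 Å at the reactant end of the path, and the optimised saddle point has C4-H4 measuring 1.61 Å at the transition state. For this distance, the forecast of 1.45 Å for C4-H4 is 0.16 Å shorter than the calculated value. The hydrogen's new partner is already close by, with C1-H4 measuring 1.22 Å, set against C1-H4 measuring 1.11 Å at the product end of the path. The carbon-carbon bond begins with C2-C1 measuring 1.52 Å at the reactant end of the path, and the saddle-point structure shows C2-C1 measuring 1.68 Å at the transition state. The forecast of 2.15 Å for C2-C1 is 0.47 Å longer than the calculated value.

The vibrational analysis of this structure yields a single imaginary frequency of 1175i cm-1, and of the stretching of the three forming and breaking bonds in the imaginary mode, C4-H4 makes up 69%.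

How far each bond has come can be put in terms of bond order; here the bond orders are of Wiberg's kind, in the IAO basis and the charges are IAO charges, at B3LYP-D3(BJ)/def2-SVP. On that scale, C4-H4 stands at 75% of its change in bond order at the transition state and C1-H4 stands at 68% of its change in bond order. For the carbon-carbon bond, C2-C1 stands at 27% of its change in bond order, and along the path C2-C1 lags behind C4-H4. The hydrogen shift thus runs ahead of the carbon-carbon scission, rather than roughly in step with it as the forecaster had assumed. Across the set, the three forming and breaking bonds have made 57% of their change in bond order on average at the transition state. As to where the saddle point lies along the path, the blind forecast that the transition state would be central holds: the saddle point is central.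

What remains is the height of the climb. As a convention for what follows, the level is ωB97M-V/def2-TZVP//B3LYP-D3(BJ)/def2-SVP in the gas phase and the energies are given in electronic energy, unless something else is named; a barrier is counted from the minimum at the reactant end of the path. The two ends of the path are separated by an 18.9 kcal/mol reaction energy in electronic energy between the minima at the two ends of the path at ωB97M-V/def2-TZVP//B3LYP-D3(BJ)/def2-SVP in the gas phase. Passage through the four-membered array comes with a barrier of 92.9 kcal/mol in electronic energy above the minimum at the reactant end of the path at ωB97M-V/def2-TZVP//B3LYP-D3(BJ)/def2-SVP in the gas phase. Against this figure, the blind forecast of 78.0 kcal/mol for the barrier in electronic energy above the minimum at the reactant end of the path at ωB97M-V/def2-TZVP//B3LYP-D3(BJ)/def2-SVP in the gas phase lies 14.9 kcal/mol under the calculated value.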